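Start with what the forecaster could see, and what it could not. It could see the two structures, the bonds that change, the level of theory and the medium. It could not see any number of the calculation. Stand where it stood and read the reaction as drawn: `C1CC1[N+:4](=[CH2:5])[O-:3].C1COC([C:1]#[CH:6])O1>>C1COC([C:1]2=[CH:6][O:3][N:4](C3CC3)[CH2:5]2)O1`. As drawn, from left to right, this step is a 1,3-dipolar cycloaddition of a nitrone to an alkyne. Partner A is `[CH2:5]=[N+:4]([O-:3])C1CC1`, which bears O3, N4 and C5, and partner B is `[CH:6]#[C:1]C1OCCO1`, which bears C1 and C6.

Read the drawing with me. N4 carries O3, the methylene end C5 and a cyclopropyl ring. C1 carries a five-membered ring with two oxygen atoms, and C6 is the alkyne end that bears hydrogen. Which bonds must form? C5-C1 forms and O3-C6 forms, so a new ring of five atoms closes. C5-N4 drops to a single bond, and the triple bond between C1 and C6 ends as a double bond.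

How would you get from there to a barrier? The forecaster reasoned that the alkyne would resist bending, because its pi bond would be held stiffly and its distortion toward the product geometry would cost energy. The forecaster judged that the ring on C1 would activate the alkyne only mildly. The forecaster assumed that the nitrone would bring no activation of its own. The forecaster inferred a figure for the barrier from these points.

And the lengths? The forecaster reasoned that the carbon termini should have the larger orbital coefficients, so the new bond between C5 and C1 should be the more advanced one. The forecaster expected the bond between O3 and C6 to be the weaker one, and it expected that bond to stand longer at the transition state. What look would that give the transition state? The forecaster concluded that it would be central, since both forming bonds should already be well developed.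

Now to the calculation. There the saddle point appears with a single imaginary frequency of 390i cm-1. What moves in that mode? Of the stretching of the two forming bonds in the imaginary mode, C5-C1 makes up 61%.

Take the carbon-carbon contact. The optimised structure has C5-C1 at 2.21 Å at the transition state. The forecast of 2.18 Å for C5-C1 is 0.03 Å shorter than the calculated value and counts as a hit. Now the carbon-oxygen contact. The same structure has O3-C6 at 2.10 Å. The forecast of 2.30 Å for O3-C6 is 0.20 Å longer than the calculated value. The guess that O3-C6 would stand longer than C5-C1 at the transition state does not hold. For comparison, the finished ring has C5-C1 at 1.51 Å at the product end of the path and O3-C6 at 1.36 Å.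

How far have the bonds come? Before you read the figures, know that the bond orders are of Wiberg's kind, in the IAO basis and the charges are IAO charges, at B3LYP-D3(BJ)/def2-SVP. At the saddle point the calculation finds C5-C1 with a bond order of 0.32 at the transition state and O3-C6 with a bond order of 0.33. Put as progress, C5-C1 has made 33% of its change in bond order, and O3-C6 has made 29% of its change in bond order. The two forming bonds have made 31% of their change in bond order on average. On where the saddle point sits, the blind forecast that the transition state would be central does not hold: the saddle point is early. Set side by side, the two forming bonds give a synchronicity of 0.95 at the transition state, and at the transition state, C5-C1 and O3-C6 are about equally far along. Along the path the bonds change in one stage. In the ring of five reacting atoms the structure also has C5-N4 with a bond order of 1.41 at the transition state, C1-C6 with a bond order of 2.49 and N4-O3 with a bond order of 1.23.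

Where does the charge go? The nitrone oxygen starts with -0.51 e on O3 at the reactant end of the path and stands with -0.42 e on O3 at the transition state. The alkyne end starts with -0.20 e on C6 at the reactant end of the path and stands with -0.14 e on C6 at the transition state. Counted over whole molecules, partner A has given up 0.05 e of charge at the transition state, and partner B has taken up 0.05 e of charge at the transition state. And the frontier orbitals? The gap from the HOMO of partner A to the LUMO of partner B at B3LYP-D3(BJ)/def2-SVP, 6.7 eV, and the gap from the HOMO of partner B to the LUMO of partner A at B3LYP-D3(BJ)/def2-SVP, 6.5 eV, are about the same.

Last comes the energy. The setting, unless another is named: electronic energy, ωB97M-V/def2-TZVP//B3LYP-D3(BJ)/def2-SVP, the gas phase, with a barrier measured from the complex of the two partners. Across the step the calculation gives a reaction energy of -46.3 kcal/mol in electronic energy between the minima at the two ends of the path at ωB97M-V/def2-TZVP//B3LYP-D3(BJ)/def2-SVP in the gas phase. How high is the climb on the way? In the calculation the step must clear a barrier of 17.2 kcal/mol in electronic energy above the complex of the two partners at ωB97M-V/def2-TZVP//B3LYP-D3(BJ)/def2-SVP in the gas phase. The blind forecast of 15.5 kcal/mol for the barrier in electronic energy above the complex of the two partners at ωB97M-V/def2-TZVP//B3LYP-D3(BJ)/def2-SVP in the gas phase lies 1.7 kcal/mol under the calculated value and counts as a hit.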